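`C[C:7]([CH:2]=[CH2:1])=[CH2:4].O=C[C:9](Br)=[CH2:6]`

The forecaster thought first of a cycloaddition in which a diene closes a ring with an alkene that carries an aldehyde group and a bromine. The forecaster reasoned that the aldehyde group on C9 would pull electron density away from C6, so that C6 should be the carbon the diene reaches for. It reasoned that C1 would be the more strongly polarised end of the diene (probably a mistake, as the methyl group on C7 should make C4 that end), and that C9 should be the less electrophilic carbon of the alkene. From this the forecaster concluded that the contact between C1 and C6 should be much tighter at the saddle point than the one between C4 and C9. The forecaster judged that an aldehyde group on the alkene and a simple diene would give a moderate climb. It expected both new contacts to remain long, and it pictured a transition state that would come early.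

Now let us put names on the board. In what follows, partner A is `[CH2:1]=[CH:2][C:7](=[CH2:4])C`, which bears C1, C2, C4 and C7, and partner B is `[CH2:6]=[C:9](Br)C=O`, which bears C6 and C9. Drawn out, the whole change is `C[C:7]([CH:2]=[CH2:1])=[CH2:4].O=C[C:9](Br)=[CH2:6]>>C[C:7]1=[CH:2][CH2:1][CH2:6][C@:9](Br)(C=O)[CH2:4]1`. C1-C6 forms and C4-C9 forms, and the product as drawn holds a ring of six atoms. C2-C7 rises to a double bond, while C1-C2, C7-C4 and C6-C9 each drop to a single bond. At the saddle point the reacting atoms form a ring of six atoms, in the exo arrangement, with the aldehyde's carbonyl group s-cis to the C6-C9 double bond.

We start with geometry. The optimised saddle point has C1-C6 measuring 2.01 Å at the transition state. For this bond, the forecast of 2.15 Å for C1-C6 is 0.14 Å longer than the calculated value and counts as a hit. Across the ring we find C4-C9 measuring 2.63 Å. The forecast of 2.65 Å for C4-C9 is 0.02 Å longer than the calculated value and counts as a hit.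

How is the motion over the saddle shared between the two contacts? The structure carries a single imaginary frequency of 482i cm-1, and within that mode C1-C6 makes up 84% of the stretching of the two forming bonds in the imaginary mode.

Next we want the height of the climb, and that needs a convention: barriers are counted from the separated molecules; unless something else is named they are given in enthalpy, in the gas phase, at ωB97M-V/def2-TZVP//B3LYP-D3(BJ)/def2-SVP. We can take the climb apart into the cost of bending each molecule and what the bent molecules give back to each other: the 18.2 kcal/mol of electronic energy to distort partner A, the 10.7 kcal/mol of electronic energy to distort partner B and the electronic interaction energy of -19.8 kcal/mol between them add up to the barrier of 9.1 kcal/mol in electronic energy above the separated molecules at B3LYP-D3(BJ)/def2-SVP in the gas phase. With the single-point energy and the thermal terms in place, the calculation gives a barrier of 18.0 kcal/mol in enthalpy above the separated molecules at ωB97M-V/def2-TZVP//B3LYP-D3(BJ)/def2-SVP in the gas phase. On that number, the blind forecast of 17.0 kcal/mol for the barrier in enthalpy above the separated molecules at ωB97M-V/def2-TZVP//B3LYP-D3(BJ)/def2-SVP in the gas phase lies 1.0 kcal/mol under the calculated value and counts as a hit.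

What remains is where along the way the saddle point sits, and for that we count bonding. One definition before we do: by bond order is meant the Wiberg bond order in the IAO basis, by charge the IAO charge, at B3LYP-D3(BJ)/def2-SVP. Bond by bond, C1-C6 has made 48% of its change in bond order at the transition state, whereas C4-C9 has made 19% of its change in bond order. Over the pair, the two forming bonds have made 34% of their change in bond order on average. As for the position of the saddle point, the blind forecast that the transition state would be early holds: this is an early transition state.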